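`C[C:3]#[N+:6][CH2-:1].C[C:5](C1OCCO1)=[CH2:4]>>C[C:3]1=[N:6][CH2:1][CH2:4][C@:5]1(C)C1OCCO1`

`C[C:3]#[N+:6][CH2-:1].COC(=O)C[C:5](C)=[CH2:4]>>COC(=O)C[C@@:5]1(C)[C:3](C)=[N:6][CH2:1][CH2:4]1`

Taken from left to right as drawn, each of the two reactions is a 1,3-dipolar cycloaddition of a nitrile ylide to an alkene.

The single change between the two structures lies in the group on C5: the 1,3-dioxolan-2-yl member carries a 1,3-dioxolan-2-yl ring there, the (methoxycarbonyl)methyl member a (methoxycarbonyl)methyl group. On the left-hand side of each reaction stand two molecules. The nitrile ylide is the same in both members: a methylene carbon C1 with a formal negative charge is bonded to N6 with a formal positive charge, and N6 is triply bonded to C3, which bears a methyl group. In the alkene, a terminal methylene carbon C4 is doubly bonded to C5, which bears a methyl group and the varied group. The right-hand side is one neutral molecule with a five-membered ring of C3, N6, C1, C4 and C5. Two new bonds appear there: C3-C5 forms and C1-C4 forms. No pair of atoms loses its bond; C5-C4 drops to a single bond, and the carbon-nitrogen triple bond appears as a double bond. On both sides the varied group stands directly on C5, an atom whose bonds change. In the 1,3-dioxolan-2-yl member the carbon bonded to C5 is the ring carbon between the two oxygens; in the (methoxycarbonyl)methyl member it is a methylene carbon that carries the ester group.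

Lower means further towards the negative; at 1.0 kcal/mol or less apart, two reaction energies are too close to call; for both members the reaction energy is taken between the separate, relaxed molecules of the two sides, right-hand side less left-hand side; what is compared throughout is the electronic reaction energy at B3LYP-D3(BJ)/def2-SVP; the structures of reactants and products were optimised once, in the gas phase, and both media use them.

The 1,3-dioxolan-2-yl member's reaction energy in the gas phase amounts to -73.0 kcal/mol, the (methoxycarbonyl)methyl member's to -71.1 kcal/mol, so that the 1,3-dioxolan-2-yl member lies 1.9 kcal/mol lower.

Taken in a conductor-like polarizable continuum model of acetonitrile, the reaction energy is -72.1 kcal/mol in the 1,3-dioxolan-2-yl member's case and -71.3 kcal/mol in the (methoxycarbonyl)methyl member's, 0.8 kcal/mol from each other: no lower member is named.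

On paper, the (methoxycarbonyl)methyl member's reaction forwards and the 1,3-dioxolan-2-yl member's backwards add up to an exchange, whose energy is the (methoxycarbonyl)methyl member's reaction energy less the 1,3-dioxolan-2-yl member's.

Between the gas phase and the conductor-like model of acetonitrile the shifts in reaction energy are +0.9 kcal/mol for the 1,3-dioxolan-2-yl member, -0.2 kcal/mol for the (methoxycarbonyl)methyl member; that takes the difference from +1.9 kcal/mol to +0.8 kcal/mol: a change of 1.1 kcal/mol.

From 315 reactions of this class 328 pairs were formed and counted: one reaction energy shifts by 0.5 kcal/mol and a pair's difference by 0.4 kcal/mol (median sizes); in eight pairs out of ten the difference changes by 0.7 kcal/mol at most; ranking is possible in the gas phase for 225 pairs: in the conductor-like model of acetonitrile the ranking comes out the same in 216, opposite in none, too close to call in 9; this pair is one of the pairs counted for the class.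

For a pair of the class that was not counted, no correction is applied: the difference in the gas phase is taken over in the conductor-like model of acetonitrile, and eight times out of ten that misses by 0.7 kcal/mol or less; the lower member stays the lower in 216 of 225 pairs that can be ranked; a difference changes by 0.4 kcal/mol in the median, a reaction energy on its own shifts by 0.5 kcal/mol: more, though not twice as much; agreement between the two settings is counted; the accuracy of the continuum model is a separate matter.

The rule, applied to this pair, misses by 1.1 kcal/mol, outside the 0.7 kcal/mol allowed; in the gas phase the lower reaction energy belongs to the 1,3-dioxolan-2-yl member; in the conductor-like model of acetonitrile the call is too close.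

How often such an estimate holds was counted on some computed cases of the class; for further cases it may hold less often.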